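Notes to self, one saddle point, several levels. As drawn, `CC[CH:7]=[N+:1]=[N-:6].C[C:8]#[C:2]c1ncco1>>CC[C@@H:7]1[N:1]=[N:6][C:8](C)=[C:2]1c1ncco1` has an ethyl group and a hydrogen on C7, and the chain runs on from C7 through N1 to the terminal N6. N1 carries the formal plus charge and N6 the formal minus charge. In the other reactant, C8 carries a methyl group. C2 carries a five-membered ring with one oxygen and one nitrogen, attached through the ring carbon that lies between those two atoms.

Now the bonds. Two new bonds form, C7-C2 and N6-C8, so the ethyl-bearing carbon ends up joined to the ring-bearing carbon, and the terminal nitrogen ends up joined to the methyl-bearing carbon. C7-N1 drops to a single bond. The triple bond C2-C8 is drawn as a double bond in the product. The product has a five-membered ring made of C7, N1, N6, C8 and C2, and neither nitrogen has a formal charge there.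

As drawn, from left to right, this step is a 1,3-dipolar cycloaddition of a diazo compound to an alkyne.

At the saddle point the reacting atoms form a ring of five atoms. That saddle point and the minima on both sides were optimised at B3LYP-D3(BJ)/def2-SVP, and every other level in these notes is a single point on those geometries.

Questions to keep open: how high is the saddle point above the complex of the two partners, how much does that number differ from level to level, and what does each level give for the reaction energy?

Convention for what comes next: here the level is B3LYP-D3(BJ)/def2-SVP in the gas phase, energies are told in electronic energy and a barrier is measured from the complex of the two partners, save where something else is named.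

The geometry's own level gives a barrier that comes to 13.6 kcal/mol in electronic energy above the complex of the two partners at B3LYP-D3(BJ)/def2-SVP in the gas phase. For the whole step, the calculation has a reaction energy of -54.0 kcal/mol in electronic energy between the minima at the two ends of the path at B3LYP-D3(BJ)/def2-SVP in the gas phase.

One functional at a time, then. The first single point keeps the functional of the optimisation and changes the basis set. Here the step has a barrier that comes to 14.4 kcal/mol in electronic energy above the complex of the two partners at B3LYP-D3(BJ)/def2-TZVP//B3LYP-D3(BJ)/def2-SVP in the gas phase. From B3LYP-D3(BJ)/def2-SVP to B3LYP-D3(BJ)/def2-TZVP//B3LYP-D3(BJ)/def2-SVP the barrier, counted from the complex of the two partners, moves by 0.8 kcal/mol: the two values count as about the same; both barriers are in electronic energy in the gas phase. The two ends of the path are then separated by a reaction energy of -50.4 kcal/mol in electronic energy between the minima at the two ends of the path at B3LYP-D3(BJ)/def2-TZVP//B3LYP-D3(BJ)/def2-SVP in the gas phase.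

The next single point keeps that basis set and changes the functional. This calculation returns a barrier that comes to 15.7 kcal/mol in electronic energy above the complex of the two partners at M06-2X/def2-TZVP//B3LYP-D3(BJ)/def2-SVP in the gas phase. From B3LYP-D3(BJ)/def2-SVP to M06-2X/def2-TZVP//B3LYP-D3(BJ)/def2-SVP the barrier, counted from the complex of the two partners, rises by 2.1 kcal/mol; both barriers are in electronic energy in the gas phase. For the same two ends, there is a reaction energy of -54.1 kcal/mol in electronic energy between the minima at the two ends of the path at M06-2X/def2-TZVP//B3LYP-D3(BJ)/def2-SVP in the gas phase.

The remaining single point differs from the optimisation level in both functional and basis set. It gives a barrier that comes to 15.8 kcal/mol in electronic energy above the complex of the two partners at ωB97X-D/6-311+G(d,p)//B3LYP-D3(BJ)/def2-SVP in the gas phase. From B3LYP-D3(BJ)/def2-SVP to ωB97X-D/6-311+G(d,p)//B3LYP-D3(BJ)/def2-SVP the barrier, counted from the complex of the two partners, rises by 2.2 kcal/mol; both barriers are in electronic energy in the gas phase. Closing the set, the whole step comes out with a reaction energy of -58.6 kcal/mol in electronic energy between the minima at the two ends of the path at ωB97X-D/6-311+G(d,p)//B3LYP-D3(BJ)/def2-SVP in the gas phase.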